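Study notes, one step on a substituted pyrimidine: `N([c:6]1[cH:3][c:8]([O:10][C:7](C)([CH:4]=[CH2:2])C)nc(n1)-c1ccccn1)C(=O)C>>[CH2:2]([CH:4]=[C:7](C)C)[C@@H:3]1[C:6](=NC(c2ncccc2)=N[C:8]1=[O:10])NC(=O)C`.

The forecaster thought of a single concerted reorganisation through a six-membered array as soon as it saw these structures. The step is a Claisen rearrangement of an allyl aryl ether.

Reading the drawing: O10 joins ring carbon C8 to C7, and C7 carries two methyl groups plus the vinyl group made of C4 and C2. C3 is the pyrimidine carbon bearing a hydrogen, between C8 and C6, and C6 bears the acetamido group. C2-C3 forms and C7-O10 breaks. In the product O10-C8 becomes double and C4-C7 rises to a double bond, while C2-C4 becomes single.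

The forecaster argued its barrier from several features. It reasoned that C7 is tertiary, so cleavage of C7-O10 should develop allyl-cation-like character. The forecaster thought the oxygen on the pyrimidine a good leaving group. It judged C3 the most nucleophilic ring position and expected it to attack C2 readily. The new trisubstituted alkene should help as well. A cost should come from the ring changing to its keto form. The forecaster reasoned that the new carbonyl at C8 should offset part of that cost. The forecaster concluded that these features on balance should lower the barrier.

On geometry, the forecaster expected a transition state with bond breaking ahead of bond making. It reasoned that the tertiary centre should let C7-O10 stretch early. The fragments should take on an ion-pair-like character. The forecaster expected the forming C2-C3 bond to stay long.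

Now the calculation. Behind the structures and energies stands OrbMol v2 (a neural network potential). Gas-phase electronic energy is meant, measured from the path's first minimum.

The climb comes out as a barrier of 35.2 kcal/mol. The blind forecast of 29.0 kcal/mol for the barrier came out 6.2 kcal/mol too low. The step as a whole comes with a reaction energy of 8.1 kcal/mol from the first minimum to the last. The path began from one initial conformer.

On to the bonds. GFN2-xTB yielded the Wiberg bond orders. The ring shows a C8-C3 bond order of 1.17 at the saddle point and a C3-C6 bond order of 1.25. The carbonyl side has an O10-C8 bond order of 1.47. The allyl part carries a C4-C7 bond order of 1.39 and a C2-C4 bond order of 1.51. The breaking and forming bonds carry a C7-O10 bond order of 0.23 and a C2-C3 bond order of 0.31.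

Lengths next, with the carbon-oxygen bond. The reactant has C7-O10 at 1.46 Å at the start of the path. Beside it stands C7-O10 at 2.16 Å at the saddle point. The forecast of 2.30 Å for C7-O10 proved 0.14 Å too long.

Now the new carbon-carbon bond. The product has a C2-C3 distance of 1.56 Å at the product end of the path. Beside it stands C2-C3 at 2.22 Å in the transition state. The guess of 2.50 Å for C2-C3 ended up 0.28 Å too long. The potential was trained to match ωB97M-V/def2-TZVPD. To match DFT on steps of this kind, the energy of the saddle point was lowered by three tenths of a kcal/mol.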